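In the step `COc1nccnc1CCC[CH:3]=[CH2:2].C1CCC([C:7]#[N+:8][O-:4])CC1>>COc1nccnc1CCC[C@@H:3]1[CH2:2][C:7](C2CCCCC2)=[N:8][O:4]1`, how long are the bonds C2-C7 and C3-O4 at the saddle, and what does that transition state cost in energy?

Read left to right, the step is a cycloaddition of a nitrile oxide to a terminal alkene.

The answer opens with the drawn structures. In the substrate, C3 and C2 are the two carbons of the double bond. C2 is the terminal methylene end and bears two hydrogens. C3 bears one hydrogen and a chain of three methylene groups, and that chain runs to a six-membered ring with two ring nitrogens and a methoxy group. No new bond touches that ring. In the cyclohexyl nitrile oxide, C7 bears the cyclohexyl group and is triply bonded to N8, which carries a formal positive charge. O4 sits on N8, carries a formal negative charge and bears no group.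

The two ends of the double bond differ, and the drawing says which goes where: the methylene end C2 bonds to C7, and C3, with its chain, bonds to O4. Thus C2-C7 forms and C3-O4 forms. No bond is drawn as breaking. C2-C3 is double in the reactant and single in the product, and C7-N8 is triple in the reactant and double in the product. N8-O4 is drawn single on both sides. The product holds a new five-membered ring with an oxygen and a nitrogen side by side in it. The neural network potential OrbMol v2 gave both energies and geometries. The potential was trained to match ωB97M-V with def2-TZVPD. A small network taught on like steps at the potential's target DFT level corrected both geometries and energies.

How long are the new bonds at the saddle point? The transition state shows C2-C7 of length 2.17 Å and C3-O4 at 2.30 Å. Beside them stand the bonds of the closed ring, C2-C7 at 1.51 Å at the end of the path and C3-O4 at 1.45 Å at the end of the path.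

Now the electrons: GFN2-xTB yielded both the charges and the Wiberg bond orders. What bond orders do the new bonds have? The transition state has a C2-C7 bond order of 0.27 at the saddle and a C3-O4 bond order of 0.19. And the bonds within the reactants? They stand at a C2-C3 bond order of 1.69 in the transition structure, a C7-N8 bond order of 2.11 and an N8-O4 bond order of 1.36. Which partner gives electrons to the other? The substrate has given up electron density at the transition state, and the cyclohexyl nitrile oxide has taken up electron density at the saddle point.

What remains is the energy. In what follows, barriers count from the separate molecules, in gas-phase electronic energy. What is the barrier? The calculation puts the step at a barrier of 12.8 kcal/mol. And how do the two sides of the step compare? For the whole step it finds a reaction energy of -49.4 kcal/mol, between the separate, relaxed molecules of the two sides. A single starting conformer lies behind the barrier.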